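Good, let us start at the reactant end of the path, where every bond still stands as drawn on the left of the reaction. Here is the whole step on the board: `C/[N:6]=[N+:8](\C)[N-:7]c1ccc(Br)cc1.Br[C:9]#[CH:2]>>C[N:6]1[N:8](C)[N:7](c2ccc(Br)cc2)[C:9](Br)=[CH:2]1`. Take the left-hand molecule. You see a chain of three nitrogens, running N6, N8, N7. N6 carries a methyl group. N8, in the middle, carries the second methyl group and the formal positive charge. N7 carries the formal negative charge and the bromophenyl ring. Now the partner: a two-carbon alkyne, with bromine on C9 and hydrogen on C2.

Read the two sides against each other, and you can name the two bonds that form: N6-C2 and N7-C9. Each end of the nitrogen chain picks up one carbon, and N8 stays bonded to neither carbon. That closes a five-membered ring of N6, N8, N7, C9 and C2; you can count it on the right-hand side. C2 keeps its hydrogen and C9 its bromine. The methyl groups stay on N6 and N8, and the bromophenyl ring stays on N7. N6-N8 is drawn double on the left and single on the right, and C2-C9 is drawn triple on the left and double on the right. The right-hand side shows no formal charges, and no bond is drawn as breaking.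

The step drawn here, read from left to right, is a 1,3-dipolar cycloaddition of an azimine to an alkyne.

Before any numbers, the conventions. Energies are given in electronic energy at B3LYP-D3(BJ)/def2-SVP in the gas phase, unless something else is named, and a barrier is counted from the complex of the two partners. Also, by bond order is meant the Wiberg bond order in the IAO basis, by charge the IAO charge.

Now walk along the path with your eye on two pairs of atoms: N6 and C2, then N7 and C9. 26% into the stretch of the path in which the bonds change, the electronic energy at B3LYP-D3(BJ)/def2-SVP in the gas phase stands at 16.0 kcal/mol above the complex of the two partners; N6-C2 is 2.16 Å long (bond order 0.25), N7-C9 is 2.46 Å long (0.15).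

Where does the transition state lie? The transition state lies at 37% of the stretch of the path in which the bonds change. Would you call that early or late? Judged by how far the bond changes have come, the transition state is early. How high does it stand? In the calculation you find a barrier of 17.3 kcal/mol in electronic energy above the complex of the two partners at B3LYP-D3(BJ)/def2-SVP in the gas phase. Right beside it goes a barrier of 20.0 kcal/mol in electronic energy above the complex of the two partners at ωB97M-V/def2-TZVP//B3LYP-D3(BJ)/def2-SVP in the gas phase. The path runs in one stage.

Now take N6-C2 and N7-C9 once more. 96% into the stretch of the path in which the bonds change, the electronic energy at B3LYP-D3(BJ)/def2-SVP in the gas phase stands at 32.9 kcal/mol below the complex of the two partners; N6-C2 is 1.43 Å long (bond order 1.09), N7-C9 is 1.59 Å long (0.90). Note that the point at 96% of that stretch is not the path's end: its energy stands 13.4 kcal/mol above the minimum at the product end of the path. The calculation finds a reaction energy in electronic energy between the minima at the two ends of the path at B3LYP-D3(BJ)/def2-SVP in the gas phase that comes to -46.3 kcal/mol.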